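I start with the drawing: `Cl/[CH:7]=[CH:2]/[CH2:1][N:3]=[N+:4]=[N-:9]>>Cl[C@H:7]([N:9]=[N+:4]=[N-:3])[CH:2]=[CH2:1]`.

Chlorine sits on C7, and it stays there on both sides. C7 also carries one hydrogen and is double-bonded to C2. C2 links to C1, a methylene carbon. C1 holds the azide group through N3. The chain runs N3, N4, N9, and N9 is its terminal atom. As drawn, N4 bears the formal positive charge and N9 bears the formal negative charge.

On the right I read the same atoms in a new arrangement. C7 now bears chlorine and N9. The azide chain hangs from carbon through N9, and the formal negative charge stands on N3. N4 keeps the formal positive charge. C1 has become a methylene end.

The step drawn here, read from left to right, is a [3,3]-sigmatropic shift of an allylic azide (Winstein rearrangement).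

Now I write down the changes. N9-C7 forms. N3-C1 breaks. C1-C2 rises to a double bond. C2-C7 drops to a single bond. I fix my terms now. The charges are IAO charges and the bond orders are of Wiberg's kind, in the IAO basis.

Where on the path does the transition state lie? The transition state comes at 44% of the stretch of the path in which the bonds change. What position does that give it by the bonds? Judged by how far the bond changes have come, the transition state is central.

I need energies from here on. Unless something else is named, an energy here is an electronic energy at B3LYP-D3(BJ)/def2-SVP in the gas phase, and a barrier is counted from the minimum at the reactant end of the path. My eyes go to N9, C7, N3 and C1 at that saddle point. At 44% of the stretch of the path in which the bonds change the electronic energy at B3LYP-D3(BJ)/def2-SVP in the gas phase is 27.1 kcal/mol above the minimum at the reactant end of the path, with N9-C7 at 2.10 Å (bond order 0.36), N3-C1 at 2.17 Å (0.32).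

How high is the barrier, then? The calculation gives a barrier in electronic energy above the minimum at the reactant end of the path at B3LYP-D3(BJ)/def2-SVP in the gas phase that comes to 27.1 kcal/mol. Beside it stands a barrier in electronic energy above the minimum at the reactant end of the path at ωB97M-V/def2-TZVP//B3LYP-D3(BJ)/def2-SVP in the gas phase that comes to 29.6 kcal/mol.

Do N9-C7 and N3-C1 change together or one after the other? Along the path N3-C1 changes before N9-C7. I pin that down bond by bond. N3-C1 is half changed at 34% of the stretch of the path in which the bonds change, and N9-C7 is half changed at 55% of that stretch.

Which of the two has come further at the transition state? At the transition state, N9-C7 is less advanced than N3-C1. The path has a single stage.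

I move on along the path and check N9-C7 and N3-C1 once more. At 74% of the stretch of the path in which the bonds change the electronic energy at B3LYP-D3(BJ)/def2-SVP in the gas phase is 16.1 kcal/mol above the minimum at the reactant end of the path, with N9-C7 at 1.63 Å (bond order 0.80), N3-C1 at 2.52 Å (0.07).

The point at 74% of that stretch is not the path's end: its energy stands 16.2 kcal/mol above the minimum at the product end of the path. The calculation finds a reaction energy of -0.1 kcal/mol in electronic energy between the minima at the two ends of the path at B3LYP-D3(BJ)/def2-SVP in the gas phase.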